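`COCS(=O)(=O)[N:2]=[S@:4](C)[CH2:1][CH:8]=[CH2:6]`

Take nothing on trust: what does the drawing itself show? S4 carries a methyl group, a double bond to N2 and an allyl chain attached through C1. That chain runs from C1 through C8 to C6, and C6 is a terminal methylene. N2 carries a sulfonyl group, and the sulfur of that group bears a methoxymethyl group. The reaction as drawn is `COCS(=O)(=O)[N:2]=[S@:4](C)[CH2:1][CH:8]=[CH2:6]>>COCS(=O)(=O)[N:2]([CH2:6][CH:8]=[CH2:1])[S:4]C`. The step drawn here, read from left to right, is a [2,3] rearrangement of an allyl sulfilimine to an N-allyl sulfenamide.

What does the arrow demand? On the right, N2 holds the sulfonyl group, S4 and C6, and S4 keeps its methyl group. C6-N2 forms and C1-S4 breaks. C8-C1 rises to a double bond, and C6-C8 and N2-S4 each drop to a single bond.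

The forecaster reasoned that electron flow through the allyl fragment would couple the breaking and the forming in a single stage with no intermediate. The forecaster reasoned that a charge-separated sulfur-nitrogen unit turning into a neutral sulfenamide with a strong new carbon-nitrogen bond should release energy, and that such a step should have an early transition state. The forecaster judged C1-S4 to be weak and easily loosened, so it expected that bond to change ahead of C6-N2. The forecaster argued that the sulfonyl group should make N2 a weaker nucleophile and raise the barrier somewhat. The forecaster reasoned that such rearrangements should be easy all the same, and it judged the height of the barrier from those two influences.

Now to the path, from the reactant end onward: the level is B3LYP-D3(BJ)/def2-SVP in the gas phase, the energies are given in electronic energy and a barrier is counted from the minimum at the reactant end of the path, unless something else is named. By bond order is meant the Wiberg bond order in the IAO basis, by charge the IAO charge.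

How many stages does the path take? The blind forecast that the path would run in one stage holds: the path runs in one stage.

Where does the transition state lie? The transition state comes at 55% of the stretch of the path in which the bonds change. What do C6-N2 and C1-S4 look like at that saddle point? 55% of the way along the stretch of the path in which the bonds change, the electronic energy at B3LYP-D3(BJ)/def2-SVP in the gas phase lies 8.6 kcal/mol above the minimum at the reactant end of the path; C6-N2 measures 2.33 Å (bond order 0.27), C1-S4 measures 2.41 Å (0.39).

How far have the two bonds moved there, measured by bond order? The blind forecast that the transition state would be early does not hold: at the transition state the two forming and breaking bonds stand, on average, at 41% of their change in bond order; under 40% counts as early and over 60% as late, so it is central; the per cent of the stretch measures something else, the place on the way.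

And the sequence of the two bonds? The blind forecast that C1-S4 would change before C6-N2 along the path holds: along the path C1-S4 changes before C6-N2. Where does each bond reach the midpoint of its change? C1-S4 is half changed at 51% of the stretch of the path in which the bonds change; C6-N2 is half changed at 71% of that stretch.

How high is the climb to the saddle point? The climb comes out as a 20.6 kcal/mol barrier at ωB97M-V/def2-TZVP//B3LYP-D3(BJ)/def2-SVP in the gas phase, in electronic energy, above the minimum at the reactant end of the path. The path's own profile has an 8.6 kcal/mol barrier at B3LYP-D3(BJ)/def2-SVP in the gas phase, in electronic energy, above the minimum at the reactant end of the path. The blind forecast of 22.0 kcal/mol for the barrier in electronic energy above the minimum at the reactant end of the path at B3LYP-D3(BJ)/def2-SVP in the gas phase came out 13.4 kcal/mol too high.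

What remains of C1-S4 beyond the saddle point, and what has C6-N2 become? 98% of the way along the stretch of the path in which the bonds change, the electronic energy at B3LYP-D3(BJ)/def2-SVP in the gas phase lies 8.4 kcal/mol below the minimum at the reactant end of the path; C6-N2 measures 1.56 Å (bond order 0.89), C1-S4 measures 2.82 Å (0.05).

The point at 98% of that stretch is not the path's end: its energy stands 16.1 kcal/mol above the minimum at the product end of the path. The step as a whole has a reaction energy of -24.5 kcal/mol at B3LYP-D3(BJ)/def2-SVP in the gas phase, in electronic energy, between the minima at the two ends of the path. The def2-SVP basis is too small for the bonds of oxidised sulfur. With the geometries unchanged, a better level, ωB97M-V/def2-TZVP, gives this step a reaction energy of -13.6 kcal/mol.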